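Reading this as someone who makes molecules, I start with what hangs on the atoms that react, and the drawing is `COC(=O)[C:2]#[N+:9][O-:7].C[CH:8]=[O:5]>>COC(=O)[C:2]1=[N:9][O:7][C@H:8](C)[O:5]1`.

On the left, `COC(=O)[C:2]#[N+:9][O-:7]` has C2 carrying the methyl ester group, with the carbonyl carbon of that ester as its direct neighbour. C2 is drawn with a triple bond to N9, which bears a formal plus charge. N9 holds O7, which bears a formal minus charge and has no other neighbour. The partner `C[CH:8]=[O:5]` is smaller: C8 carries a methyl group and one hydrogen, and O5 is joined to C8 alone, by a double bond.

As drawn, from left to right, this step is a 1,3-dipolar cycloaddition of a nitrile oxide to a carbonyl group.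

Two bonds form, C2-O5 and O7-C8. O5-C8 drops to a single bond, and C2-N9 is drawn as a double bond on the right-hand side. The product as drawn holds a five-membered ring. Going round it, the atoms are C2, N9, O7, C8 and O5. The ester group stays on C2, the methyl group and the hydrogen stay on C8, and C8 ends up between the two oxygens as a stereocentre. The formal charges are gone from the drawing on the right.

That is what the structures say, and the rest belongs to the calculation. The level is B3LYP-D3(BJ)/def2-SVP in the gas phase, the energies are given in electronic energy and a barrier is counted from the complex of the two partners, unless something else is named. Bond orders are Wiberg bond orders in the IAO basis and charges are IAO charges.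

On the way up, the two distances to watch are C2-O5 and O7-C8. The point at 24% of the stretch of the path in which the bonds change has an electronic energy at B3LYP-D3(BJ)/def2-SVP in the gas phase of 15.5 kcal/mol above the complex of the two partners, with 2.14 Å for C2-O5 (bond order 0.14), 2.37 Å for O7-C8 (0.13).

Where does the transition state lie? The transition state lies at 41% of the stretch of the path in which the bonds change.

How high does the energy stand there? The climb comes out as a barrier of 18.5 kcal/mol in electronic energy above the complex of the two partners at B3LYP-D3(BJ)/def2-SVP in the gas phase. Beside it stands a barrier of 18.7 kcal/mol in electronic energy above the complex of the two partners at ωB97M-V/def2-TZVP//B3LYP-D3(BJ)/def2-SVP in the gas phase.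

How far have C2-O5 and O7-C8 come at the transition state? The two forming bonds have made 30% of their change in bond order at the transition state, on average: by that measure (under 40% early, over 60% late) it is early; where it lies on the way, in per cent of the stretch, is another measure.

The path runs in one stage.

On the far side of the saddle, look again at C2-O5 and O7-C8, the two links that close the ring. The point at 98% of the stretch of the path in which the bonds change has an electronic energy at B3LYP-D3(BJ)/def2-SVP in the gas phase of 20.9 kcal/mol below the complex of the two partners, with 1.39 Å for C2-O5 (bond order 1.01), 1.56 Å for O7-C8 (0.85).

At 98% of that stretch the path is not yet at its end: the energy there lies 4.0 kcal/mol above the minimum at the product end of the path. The whole step comes out with a reaction energy of -24.9 kcal/mol in electronic energy between the minima at the two ends of the path at B3LYP-D3(BJ)/def2-SVP in the gas phase. This step's reaction energy is better taken from ωB97M-V/def2-TZVP, which on the same geometries gives -34.6 kcal/mol.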